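`C#[C:7][CH2:4][C:1](=C)[N:3](C)C`

At the saddle point the reacting atoms N3, C1, C4 and C7 form a ring of four atoms, and every bond that changes lies in it. The reactant `C#[C:7][CH2:4][C:1](=C)[N:3](C)C` carries the dimethylamino nitrogen N3 on the alkene carbon C1. C1 is joined to the methylene carbon C4, and C4 is joined to the alkyne carbon C7. N3 and C7 are thus both attached to the C1-C4 unit, one at each end of it, while they have no bond to each other.

In the step, N3-C7 forms, so that the amino group ends up on the alkyne carbon. C4-C7 breaks and N3-C1 breaks, which frees the three-carbon fragment. C4-C1 rises to a double bond. C1 already holds a double bond to its terminal methylene group, so the fragment leaves as the cumulated diene `C=C=C`, and the other product is `C#CN(C)C`. One molecule gives two, and the amino group and the ethynyl group have in effect been joined to each other.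

The saddle point and the minima on both sides of it were optimised at B3LYP-D3(BJ)/def2-SVP in the gas phase; every other level enters as a single point on those structures. Two questions are open. How high is the barrier of this exchange of bonds? By how much does the number differ when the energy is taken at another level?

As to the convention, what follows is electronic energy at B3LYP-D3(BJ)/def2-SVP in the gas phase wherever nothing else is named, with each barrier counted from the minimum at the reactant end of the path.

The shifts come ahead of the barriers, beginning with the level that keeps the basis set of the optimisation. For this saddle point, going from B3LYP-D3(BJ)/def2-SVP to B3LYP/def2-SVP//B3LYP-D3(BJ)/def2-SVP, in electronic energy in the gas phase, raises the barrier, counted from the minimum at the reactant end of the path, by 2.2 kcal/mol. The next two levels use a different basis set. In the calculation, going from B3LYP-D3(BJ)/def2-SVP to M06-2X/def2-TZVP//B3LYP-D3(BJ)/def2-SVP, in electronic energy in the gas phase, moves the barrier, counted from the minimum at the reactant end of the path, by 0.2 kcal/mol, which counts as about the same. For the remaining level, going from B3LYP-D3(BJ)/def2-SVP to ωB97M-V/def2-TZVP//B3LYP-D3(BJ)/def2-SVP, in electronic energy in the gas phase, raises the barrier, counted from the minimum at the reactant end of the path, by 1.2 kcal/mol.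

The barriers themselves stand in the same order of levels: with the saddle point and the minima on both sides kept as optimised at B3LYP-D3(BJ)/def2-SVP, the barrier in electronic energy above the minimum at the reactant end of the path in the gas phase comes to 85.8 kcal/mol at B3LYP-D3(BJ)/def2-SVP, 88.0 kcal/mol at B3LYP/def2-SVP, 86.0 kcal/mol at M06-2X/def2-TZVP and 87.0 kcal/mol at ωB97M-V/def2-TZVP.

What does the fragmentation cost between the two ends of the path? The optimisation's own level yields a reaction energy in electronic energy between the minima at the two ends of the path at B3LYP-D3(BJ)/def2-SVP in the gas phase that comes to 36.3 kcal/mol. The single points on the same structures supply a reaction energy in electronic energy between the minima at the two ends of the path at B3LYP/def2-SVP//B3LYP-D3(BJ)/def2-SVP in the gas phase that comes to 34.5 kcal/mol. Next stands a reaction energy in electronic energy between the minima at the two ends of the path at M06-2X/def2-TZVP//B3LYP-D3(BJ)/def2-SVP in the gas phase that comes to 36.6 kcal/mol. The series closes with a reaction energy in electronic energy between the minima at the two ends of the path at ωB97M-V/def2-TZVP//B3LYP-D3(BJ)/def2-SVP in the gas phase that comes to 37.3 kcal/mol.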